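On seeing `C/[CH:4]=[CH:6]/[CH:1]=[CH2:2].FC[CH:8]=[O:3]>>C[C@@H:4]1[CH:6]=[CH:1][CH2:2][O:3][C@@H:8]1CF`, the forecaster thought that the two ends of the carbonyl group would behave very differently. The step drawn here, read from left to right, is a hetero-Diels-Alder reaction of a diene with a heterodienophile. Partner A is `[CH2:2]=[CH:1]/[CH:6]=[CH:4]/C`, which bears C1, C2, C4 and C6, and partner B is `[O:3]=[CH:8]CF`, which bears O3 and C8. What can be read off the drawing comes before any argument. C4 carries the methyl group and C8 carries the fluoromethyl group. C4-C8 and C2-O3 are the two bonds that form, and the drawn product is a ring of six atoms. In that ring C6-C1 rises to a double bond, while C4-C6, C1-C2 and C8-O3 each drop to a single bond. The path in question is the endo one.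

What can be argued from this drawing alone? The forecaster reasoned that C8 would be the electron-poor end of the carbonyl group and the natural site of attack for the diene terminus. C4-C8 should therefore be well advanced at the transition state. O3 was thought to be the electron-rich end, and C2-O3 should stay long and weak. The forecaster expected the second length to exceed the first by a clear margin. The ring should still be far from its final geometry, and the forecaster concluded that the transition state would be central. On the energy, the forecaster judged an uncatalysed aldehyde a poor partner for a plain diene, and it expected that to show in the barrier. The fluoromethyl group should pull electron density from the carbonyl group and should bring that barrier down somewhat.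

Each of these claims needs its own test, and the sceptic starts with the path itself. Is there one passage from the two molecules to the ring, or a halt on the way? Along the path the bonds change in one stage, and the saddle point has a single imaginary frequency of 536i cm-1. How long are the new bonds there? The optimised structure has C4-C8 measuring 2.05 Å at the transition state. The forecast of 2.05 Å for C4-C8 is exactly the calculated value and counts as a hit. For the oxygen end, the calculation has C2-O3 measuring 2.01 Å. The forecast of 2.50 Å for C2-O3 is 0.49 Å longer than the calculated value. The finished ring supplies the yardstick, with C4-C8 measuring 1.54 Å at the product end of the path and C2-O3 measuring 1.41 Å.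

Lengths alone leave open how the motion across the saddle point is shared between the two bonds. C4-C8 makes up 55% of the stretching of the two forming bonds in the imaginary mode, and C2-O3 makes up 45% of the stretching of the two forming bonds in the imaginary mode. To say how far the bonding has come, a measure has to be agreed. By bond order is meant the Wiberg bond order in the IAO basis, by charge the IAO charge, at B3LYP-D3(BJ)/def2-SVP. The new bonds carry a bond order of 0.46 for C4-C8 at the transition state and a bond order of 0.38 for C2-O3. What of the bonds already present? The diene chain has a bond order of 1.43 for C6-C1, a bond order of 1.38 for C4-C6 and a bond order of 1.46 for C1-C2, and the carbonyl group has a bond order of 1.42 for C8-O3. On the scale of the whole change, C4-C8 stands at 46% of its change in bond order, and C2-O3 stands at 38% of its change in bond order. The two forming bonds have made 42% of their change in bond order on average, with a synchronicity of 0.91 at the transition state. That leaves the position of the saddle point on the path. The blind forecast that the transition state would be central holds: the transition state is central.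

Now the energy, and here the convention has to be fixed before any figure can mean anything. Unless something else is named, barriers are counted from the separated molecules and given in electronic energy, in the gas phase, at ωB97M-V/def2-TZVP//B3LYP-D3(BJ)/def2-SVP. What separates the two ends of the step? The calculation arrives at a reaction energy of -28.2 kcal/mol between the separate, relaxed molecules of the two sides, in electronic energy at ωB97M-V/def2-TZVP//B3LYP-D3(BJ)/def2-SVP in the gas phase. Which pairing of frontier orbitals is the closer one? The gap from the HOMO of partner B to the LUMO of partner A at B3LYP-D3(BJ)/def2-SVP, 6.7 eV, is larger than the gap from the HOMO of partner A to the LUMO of partner B at B3LYP-D3(BJ)/def2-SVP, 4.9 eV. What does it cost to bring each partner into its transition-state shape? The electronic distortion energy of partner B at B3LYP-D3(BJ)/def2-SVP in the gas phase, 14.3 kcal/mol, is smaller than that of partner A, 26.9 kcal/mol. Against that cost stands an electronic interaction energy of -24.3 kcal/mol between the two distorted partners at the transition state at B3LYP-D3(BJ)/def2-SVP in the gas phase. Only the height of the barrier remains to be asked. A preliminary figure is a 17.0 kcal/mol barrier above the separated molecules, in electronic energy at B3LYP-D3(BJ)/def2-SVP in the gas phase. The figure to test is a 23.3 kcal/mol barrier above the separated molecules, in electronic energy at ωB97M-V/def2-TZVP//B3LYP-D3(BJ)/def2-SVP in the gas phase. The blind forecast of 27.0 kcal/mol for the barrier in electronic energy above the separated molecules at ωB97M-V/def2-TZVP//B3LYP-D3(BJ)/def2-SVP in the gas phase lies 3.7 kcal/mol over the calculated value.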